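Start with what sits on the reacting atoms in `COc1cccc(/[CH:8]=[CH:4]/[CH2:7][O:2][C:3](SC)=[S:1])c1>>COc1cccc([C@H:8]([CH:4]=[CH2:7])[S:1][C:3](SC)=[O:2])c1`. C8 carries the aryl ring with its methoxy group and is double-bonded to C4. C4 is joined to C7, a methylene carbon that holds O2. C3 carries O2, the doubly bonded S1 and a methylthio group. Reading across the arrow, S1-C8 forms and O2-C7 breaks. C3-O2 rises to a double bond and S1-C3 drops to a single bond. C7-C4 rises to a double bond and C4-C8 drops to a single bond. The step drawn here, read from left to right, is a [3,3] rearrangement of an O-allylic thiono compound to the S-allylic thiolo compound, drawn as one step.

How high is the barrier to this change? And when a barrier is quoted, what has been counted, and from where? A convention has to come before any number. What follows is electronic energy at ωB97M-V/def2-TZVP on geometries from B3LYP-D3(BJ)/def2-SVP in the gas phase, with each barrier counted from the reactant at its lowest located minimum, wherever nothing else is named. On that count, the calculation places the saddle point at a barrier that comes to 29.4 kcal/mol above the reactant at its lowest located minimum, in electronic energy at ωB97M-V/def2-TZVP//B3LYP-D3(BJ)/def2-SVP in the gas phase.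

Is electronic energy the right kind to quote? Vibrations enter next, and the computed value is a barrier that comes to 27.6 kcal/mol above the reactant at its lowest located minimum, in electronic energy with zero-point energy at ωB97M-V/def2-TZVP//B3LYP-D3(BJ)/def2-SVP in the gas phase. What does enthalpy say? Its entry is a barrier that comes to 27.4 kcal/mol above the reactant at its lowest located minimum, in enthalpy at ωB97M-V/def2-TZVP//B3LYP-D3(BJ)/def2-SVP in the gas phase. Free energy brings a barrier that comes to 28.7 kcal/mol above the reactant at its lowest located minimum, in free energy (harmonic, 1 atm) at ωB97M-V/def2-TZVP//B3LYP-D3(BJ)/def2-SVP in the gas phase. What of the low modes? Their separate treatment leads to a barrier that comes to 28.3 kcal/mol above the reactant at its lowest located minimum, in free energy (low modes after Grimme, 1 atm) at ωB97M-V/def2-TZVP//B3LYP-D3(BJ)/def2-SVP in the gas phase.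

One more choice needs checking. The standard state of a free energy for dissolved species is the reference concentration at which each species is counted, in place of a reference gas pressure. With that reference, the harmonic treatment yields a barrier that comes to 28.7 kcal/mol above the reactant at its lowest located minimum, in free energy (harmonic, 1 M) at ωB97M-V/def2-TZVP//B3LYP-D3(BJ)/def2-SVP in the gas phase. The treatment of the low modes then yields a barrier that comes to 28.3 kcal/mol above the reactant at its lowest located minimum, in free energy (low modes after Grimme, 1 M) at ωB97M-V/def2-TZVP//B3LYP-D3(BJ)/def2-SVP in the gas phase.

From where does the count start? The drawn step has one reactant molecule and no partner to part from. The minimum at the reactant end of the path is a starting point of its own, and from there the calculation reports a barrier that comes to 29.4 kcal/mol above the minimum at the reactant end of the path, in electronic energy at ωB97M-V/def2-TZVP//B3LYP-D3(BJ)/def2-SVP in the gas phase.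

Where does the step lead? The step ends with a reaction energy that comes to -6.0 kcal/mol between the minima at the two ends of the path, in electronic energy at ωB97M-V/def2-TZVP//B3LYP-D3(BJ)/def2-SVP in the gas phase. The step also carries a reaction energy that comes to -3.6 kcal/mol between the minima at the two ends of the path, in electronic energy at B3LYP-D3(BJ)/def2-SVP in the gas phase. The transition state computed for this step is a boat.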